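The question is how high the barrier of the step `CC(=O)/[CH:4]=[CH:9]/[CH:7]=[CH2:3].FC(F)C[CH:6]=[O:1]>>CC(=O)[C@H:4]1[CH:9]=[CH:7][CH2:3][C@H:6](CC(F)F)[O:1]1` is, how that figure moves with level and medium, and where the step leads.

In the first reactant, `[CH2:3]=[CH:7]/[CH:9]=[CH:4]/C(C)=O`, the acetyl group sits directly on C4, one end of the carbon chain C4, C9, C7, C3. The other end, C3, is a bare methylene end with no substituent. C9 and C7 between them each carry one hydrogen. In the second reactant, `[O:1]=[CH:6]CC(F)F`, the aldehyde carbon C6 bears the difluoroethyl group and a hydrogen, and it is double-bonded to the oxygen O1.

The step drawn here, read from left to right, is a hetero-Diels-Alder reaction of a diene with a heterodienophile.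

Two bonds form, C3-C6 and C4-O1. C3-C7, C9-C4 and C6-O1 each drop to a single bond, and C7-C9 rises to a double bond. The product `CC(=O)[C@H:4]1[CH:9]=[CH:7][CH2:3][C@H:6](CC(F)F)[O:1]1` is a six-membered ring holding one oxygen. In that ring the acetyl group stays on C4 and the difluoroethyl group stays on C6.

From the structures one would expect a poor match between the two partners. The forecaster reasoned that the acetyl group made the diene electron-poor and that the difluoroethyl group raised the electrophilicity of C6 only somewhat. It reasoned that neither partner was strongly activated toward the other. The forecaster concluded that this mismatch would put the barrier above that of a matched all-carbon case. The forecaster reasoned that turning two pi bonds into two sigma bonds would release energy. It reasoned that the lost carbonyl pi bond was strong and that the new carbon-oxygen sigma bond would compensate only in part. The forecaster judged that conjugation of the acetyl group with the diene would be lost at the saturated C4. It concluded that these losses would limit the energy release.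

To fix the terms, unless something else is named, an energy here is an electronic energy at ωB97M-V/def2-TZVP on geometries from B3LYP-D3(BJ)/def2-SVP in the gas phase and a barrier is counted from the separated molecules. The calculation gives a barrier of 24.9 kcal/mol at ωB97M-V/def2-TZVP//B3LYP-D3(BJ)/def2-SVP in the gas phase, in electronic energy, above the separated molecules. The blind forecast of 29.0 kcal/mol for the barrier in electronic energy above the separated molecules at ωB97M-V/def2-TZVP//B3LYP-D3(BJ)/def2-SVP in the gas phase turned out 4.1 kcal/mol too high.

Other levels stand beside this figure, and the barrier in electronic energy above the separated molecules in the gas phase, always with the saddle point and the minima on both sides as optimised at B3LYP-D3(BJ)/def2-SVP, comes to 17.9 kcal/mol at B3LYP-D3(BJ)/def2-SVP, 24.5 kcal/mol at ωB97X-D/6-311+G(d,p), 21.3 kcal/mol at ωB97X-D/def2-SVP, 26.6 kcal/mol at ωB97X-D/def2-TZVP and 24.9 kcal/mol at ωB97M-V/def2-TZVP. Each can be set against the level of the geometries. First, going from B3LYP-D3(BJ)/def2-SVP to ωB97X-D/def2-SVP//B3LYP-D3(BJ)/def2-SVP, in electronic energy in the gas phase, raises the barrier, counted from the separated molecules, by 3.4 kcal/mol. Next, going from B3LYP-D3(BJ)/def2-SVP to ωB97X-D/6-311+G(d,p)//B3LYP-D3(BJ)/def2-SVP, in electronic energy in the gas phase, raises the barrier, counted from the separated molecules, by 6.6 kcal/mol. The third comparison is that going from B3LYP-D3(BJ)/def2-SVP to ωB97X-D/def2-TZVP//B3LYP-D3(BJ)/def2-SVP, in electronic energy in the gas phase, raises the barrier, counted from the separated molecules, by 8.7 kcal/mol.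

A change of medium comes last. Here, going from the gas phase to a conductor-like polarizable continuum model of toluene at B3LYP-D3(BJ)/def2-SVP, in electronic energy, raises the barrier, counted from the separated molecules, by 2.0 kcal/mol. Likewise, going from the gas phase to the SMD (solvation model based on density) continuum model of toluene at B3LYP-D3(BJ)/def2-SVP, in electronic energy, raises the barrier, counted from the separated molecules, by 2.0 kcal/mol. The third continuum treatment is this: going from the gas phase to a conductor-like polarizable continuum model of acetonitrile at B3LYP-D3(BJ)/def2-SVP, in electronic energy, raises the barrier, counted from the separated molecules, by 3.6 kcal/mol. With the fourth, going from the gas phase to the SMD (solvation model based on density) continuum model of acetonitrile at B3LYP-D3(BJ)/def2-SVP, in electronic energy, raises the barrier, counted from the separated molecules, by 3.3 kcal/mol.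

The step has a -22.3 kcal/mol reaction energy at ωB97M-V/def2-TZVP//B3LYP-D3(BJ)/def2-SVP in the gas phase, in electronic energy, between the minima at the two ends of the path. The two sides also show a -26.4 kcal/mol reaction energy at ωB97M-V/def2-TZVP//B3LYP-D3(BJ)/def2-SVP in the gas phase, in electronic energy, between the separate, relaxed molecules of the two sides. The blind forecast of -17.0 kcal/mol for the reaction energy in electronic energy between the separate, relaxed molecules of the two sides at ωB97M-V/def2-TZVP//B3LYP-D3(BJ)/def2-SVP in the gas phase turned out 9.4 kcal/mol too high.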